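`c1cncc([N+:2](=[CH2:5])[CH-:8]/[CH:4]=[CH:9]\[CH3:3])c1>>c1cncc([N:2]([CH3:5])/[CH:8]=[CH:4]\[CH:9]=[CH2:3])c1`

`Fc1c(F)c(F)c([N+:2](=[CH2:5])[CH-:8]/[CH:4]=[CH:9]\[CH3:3])c(F)c1F>>Fc1c(F)c(F)c([N:2]([CH3:5])/[CH:8]=[CH:4]\[CH:9]=[CH2:3])c(F)c1F`

The two reactions drawn here belong to one class: read from left to right, each is a [1,6] shift of hydrogen from a methyl group, cis to the dipole on the far carbon of the vinyl group, to the methylene end of a vinyl azomethine ylide, giving an N-methyl-1-aminodiene.

The reacting chain is the same in the 3-pyridyl member and the pentafluorophenyl member. N2 carries a formal positive charge and is double-bonded to the methylene carbon C5. Its other neighbour in the chain is C8, which carries a formal negative charge. From C8 the chain runs through C4 to C9, with a double bond between C4 and C9, and ends in the methyl carbon C3, which holds H3. In both members H3 passes from one end of this chain to the other: H3-C3 breaks and H3-C5 forms in the same step. Along the chain, as drawn, C3-C9 rises to a double bond, C9-C4 drops to a single bond, C4-C8 rises to a double bond, and N2-C5 drops to a single bond. The one group that is changed is the aromatic ring on N2. In the 3-pyridyl member it is a pyridine ring, joined through the ring carbon at position three from the ring nitrogen. In the pentafluorophenyl member it is a benzene ring with fluorine on each of the five remaining ring carbons. This ring is bonded to N2, which keeps its three neighbours throughout and stands next to C5, the atom that takes up H3. No bond of either ring forms or breaks. Each product is a neutral amine: N2 bears the ring, the new methyl group C5 and a diene chain running through C8, C4 and C9 to a terminal methylene at C3.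

A barrier means, for both members, the height above the reactant at its lowest located minimum; which barrier is the lower is said only for gaps over 1.0 kcal/mol; both levels use one set of geometries, optimised at B3LYP-D3(BJ)/def2-SVP; every barrier below is an electronic energy in the gas phase.

For the 3-pyridyl member the barrier at M06-2X/def2-TZVP is 7.9 kcal/mol, for the pentafluorophenyl member it is 6.7 kcal/mol: the pentafluorophenyl member has the lower barrier, by 1.2 kcal/mol.

The 3-pyridyl member's barrier stands at 7.5 kcal/mol and the pentafluorophenyl member's at 6.3 kcal/mol at ωB97M-V/def2-TZVP, a gap of 1.2 kcal/mol with the pentafluorophenyl member as the lower.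

Going from M06-2X/def2-TZVP to ωB97M-V/def2-TZVP, the barrier of the 3-pyridyl member moves by -0.4 kcal/mol, that of the pentafluorophenyl member by -0.4 kcal/mol; the gap, the pentafluorophenyl member's barrier less the 3-pyridyl member's, stays at -1.2 kcal/mol: unchanged to the tenth.

Across 41 counted pairs of 49 reactions in this class, a barrier's move has a median size of 0.4 kcal/mol, a gap's move one of 0.3 kcal/mol, and eight of ten gaps move by no more than 0.6 kcal/mol; counted over the 22 pairs whose gap is called at M06-2X/def2-TZVP: the same order at ωB97M-V/def2-TZVP in 21, the other order in none, too close to call in 1; this pair is among those counted.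

Where a further pair of the class comes in, the estimate of the gap at ωB97M-V/def2-TZVP is the gap at M06-2X/def2-TZVP, to within 0.6 kcal/mol in eight cases of ten; against a gap's 0.3 kcal/mol, a barrier's own median move is 0.4 kcal/mol: more, but not twice as much; the 0.6 kcal/mol comes from the spread of the gaps' moves and says nothing of the error of either level.

The gap of this pair moves by 0.0 kcal/mol, which lies within the 0.6 kcal/mol that covers eight cases of ten; the pentafluorophenyl member has the lower barrier at M06-2X/def2-TZVP and at ωB97M-V/def2-TZVP alike: the order holds.

How often such an estimate holds was counted on some computed cases of the class; for further cases it may hold less often.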